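The phenoxy member: `O=[C:2]1[CH:7]=[C:3](c2ccccc2)[C@@H:9]1Oc1ccccc1>>O=[C:2]=[CH:7]/[C:3](c1ccccc1)=[CH:9]\Oc1ccccc1`

The trifluoromethyl member: `O=[C:2]1[CH:7]=[C:3](c2ccccc2)[C@@H:9]1C(F)(F)F>>O=[C:2]=[CH:7]/[C:3](c1ccccc1)=[CH:9]\C(F)(F)F`

The two reactions shown share their class: either one, taken from left to right as drawn, is an electrocyclic ring opening of a cyclobutenone to a vinylketene.

Same in both: a four-membered ring on the left-hand side, built from C2, C7, C3 and C9, with a carbonyl oxygen on C2, a phenyl ring on C3, and one hydrogen on C9 beside the group that varies. So the phenoxy member starts from a cyclobutenone with a phenoxy group on C9, and the trifluoromethyl member starts from a cyclobutenone with a trifluoromethyl group there.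

On the right-hand side of each reaction stands an open chain, the vinylketene: oxygen, C2, C7, C3 and C9 in a row, with C9 at the chain end.

Bond changes, identical for the two members: C2-C9 breaks, and the ring is gone. C2-C7 rises to a double bond, so C2 carries double bonds to its oxygen and to C7. C3-C9 rises to a double bond. C7-C3 drops to a single bond.

The one group changed from member to member is the one on C9: phenoxy, attached through its oxygen, or trifluoromethyl, attached through its carbon. C9 is an atom whose bonds change, so on each side the group sits on a reacting atom. On the left-hand side it is on the ring carbon that holds C2-C9; on the right-hand side it is on the chain-end carbon of the C3-C9 double bond.

Right-hand side less left-hand side, taken between the reactant and the product, each at its lowest located minimum: that is either member's reaction energy; the four numbers rest on the structures optimised in the gas phase; a difference of 1.0 kcal/mol or less is too close to call; above that, the lower reaction energy is the more negative or less positive one; neither the kind of energy nor the level changes: each number is an electronic reaction energy at B3LYP-D3(BJ)/def2-SVP.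

In the gas phase the phenoxy member shows a reaction energy of -2.3 kcal/mol, the trifluoromethyl member one of 0.9 kcal/mol; the difference comes to 3.2 kcal/mol, and the lower value belongs to the phenoxy member.

For the reaction energy in a conductor-like polarizable continuum model of acetonitrile the calculation returns -0.3 kcal/mol for the phenoxy member and 3.5 kcal/mol for the trifluoromethyl member; the difference comes to 3.8 kcal/mol, and the lower value belongs to the phenoxy member.

The trifluoromethyl member's reaction energy less the phenoxy member's equals the energy of an exchange on paper, in which the trifluoromethyl member's reaction runs forwards and the phenoxy member's backwards.

The step from the gas phase to the conductor-like model of acetonitrile changes the reaction energy of the phenoxy member by +2.0 kcal/mol and that of the trifluoromethyl member by +2.6 kcal/mol; with its sign, the difference is +3.2 kcal/mol before and +3.8 kcal/mol after the change, 0.6 kcal/mol apart.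

Within the class (275 counted pairs from 256 reactions), 0.5 kcal/mol is the median size of a difference's change, 1.8 kcal/mol that of a reaction energy's shift; in eight pairs out of ten the change is 1.0 kcal/mol or less; for the 198 pairs that can be ranked in the gas phase, the ranking in the conductor-like model of acetonitrile is the same in 184, reversed in none and too close to call in 14; that count includes this pair.

For a pair of the class that was not counted, take the difference in the conductor-like model of acetonitrile to be its value in the gas phase: within 1.0 kcal/mol of that value eight times out of ten; of the 198 ranked pairs the ranking survives in 184; the 0.5 kcal/mol of a difference compares with 1.8 kcal/mol for a reaction energy on its own: at least double; the 1.0 kcal/mol reflects how the differences scatter, not how accurate the continuum model is.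

This pair's own difference changes by 0.6 kcal/mol between the two settings, within the rule's 1.0 kcal/mol; the ranking is the same both times: the phenoxy member lies lower in the gas phase and in the conductor-like model of acetonitrile.

How often such an estimate holds was counted on some computed cases of the class; for further cases it may hold less often.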